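The nitro member: `C/[N+:8]([CH2-:7])=[CH:9]/C#N.C/[CH:3]=[CH:6]/[N+](=O)[O-]>>C[N:8]1[CH2:7][C@@H:3](C)[C@H:6]([N+](=O)[O-])[C@@H:9]1C#N`. The formyl member: `C/[N+:8]([CH2-:7])=[CH:9]/C#N.C/[CH:3]=[CH:6]/C=O>>C[N:8]1[CH2:7][C@@H:3](C)[C@H:6](C=O)[C@@H:9]1C#N`.

As drawn, from left to right, either reaction is a 1,3-dipolar cycloaddition of an azomethine ylide to an alkene.

What stays the same in both reactions is the azomethine ylide: a methylene end, C7, carrying the formal negative charge; a central nitrogen, N8, bearing a methyl group and the formal positive charge; and C9, joined to N8 by a double bond and bearing a cyano group. Also common to both is the frame of the alkene, a double bond C6-C3 with a methyl group on C3. Two bonds form in each reaction, C9-C6 and C7-C3, and C6-C3 drops to a single bond. The carbon-nitrogen double bond of the ylide is likewise drawn as single in the product, and no single bond breaks. The one group that is changed stands on C6: a nitro group in the nitro member, a formyl group in the formyl member. C6 is an end of the new bond C9-C6, so the changed group sits directly on an atom that gains a bond. Each product is a pyrrolidine, a saturated five-membered ring with one nitrogen atom. On that ring, N8 retains its methyl group, C9 its cyano group, C3 its methyl group and C6 the changed group.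

Two barriers that lie 1.0 kcal/mol or less apart count as too close to call; the barriers are told in electronic energy, in the gas phase; a barrier means, for both members, the height above the separated molecules; the geometries come from B3LYP-D3(BJ)/def2-SVP for both levels. Each member's transition state is the exo one; the endo paths are not compared here.

The nitro member's barrier stands at 2.1 kcal/mol and the formyl member's at 3.4 kcal/mol at M06-2X/def2-TZVP; between the two lies a gap of 1.3 kcal/mol, the nitro member being the lower.

The barriers at ωB97M-V/def2-TZVP are 2.7 kcal/mol for the nitro member and 3.6 kcal/mol for the formyl member; with 0.9 kcal/mol between the two, the barriers are too close to call.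

With the change of level the nitro member's barrier moves by +0.6 kcal/mol and the formyl member's by +0.2 kcal/mol; with its sign, as the formyl member's barrier less the nitro member's, the gap reads +1.3 kcal/mol and then +0.9 kcal/mol: a move of 0.4 kcal/mol.

Taking the counted pairs of the class together, 93 pairs of 110 reactions, the same change of level moves a barrier by 0.2 kcal/mol in the median and a pair's gap by 0.2 kcal/mol, sizes without sign; eight of ten gaps move by 0.4 kcal/mol or less; where the gap is called at M06-2X/def2-TZVP, in 60 pairs, the order holds at ωB97M-V/def2-TZVP in 56, turns in none and is too close to call in 4; this pair is among those counted.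

With a further pair of the class in view, the gap at M06-2X/def2-TZVP carries over to ωB97M-V/def2-TZVP as it is, within 0.4 kcal/mol in eight cases of ten; against a gap's 0.2 kcal/mol, a barrier's own median move is 0.2 kcal/mol: no more; how true either level is lies outside these numbers.

Worked on this pair: a move of 0.4 kcal/mol, within the 0.4 kcal/mol that eight of ten keep; the pair's order, called at M06-2X/def2-TZVP, comes too close to call at ωB97M-V/def2-TZVP.

How often such an estimate holds was counted on some computed cases of the class; for further cases it may hold less often.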